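`COC[n:3]1[n:4][c:8](C)[o:2][c:7]1=O`

In the reactant, a methoxymethyl group sits on the ring nitrogen N3 and a methyl group on the ring carbon C8, as the reaction drawn here shows: `COC[n:3]1[n:4][c:8](C)[o:2][c:7]1=O>>COC[N-:3][N+:4]#[C:8]C.O=[C:7]=[O:2]`. As drawn, from left to right, this step is a loss of carbon dioxide from a 1,3,4-oxadiazol-2(3H)-one to a nitrile imine. The reactant is a five-membered ring of two nitrogen atoms, one oxygen atom and two carbon atoms. Within it, C7 is the carbonyl carbon, with an exocyclic oxygen attached by a double bond and with N3 and O2 as its ring neighbours. O2 links C7 to C8, and C8 is joined to N4 by a double bond. Two ring bonds break, C8-O2 and N3-C7, and the ring opens into two molecules. The product side holds no bond between atoms that are unbonded in the reactant. One product is carbon dioxide, in which C7-O2 is a double bond and C7 has only its two oxygen atoms as neighbours. The other product is the open-chain nitrile imine, in which C8-N4 is drawn as a triple bond. N4 carries a formal positive charge there, and N3 a formal negative charge. By reaction energy is meant the difference between the separate, relaxed molecules of the two sides; electronic energies in the gas phase are used throughout; only the level of the energy changes: the geometries are those of B3LYP-D3(BJ)/def2-SVP. This step's reaction energy reads 44.0 kcal/mol at B3LYP/def2-SVP and 48.7 kcal/mol at B3LYP-D3(BJ)/def2-SVP: a shift of +4.7 kcal/mol. Within the class, over 111 counted steps, the median shift is +4.6 kcal/mol, with eight of ten between +3.9 kcal/mol and +5.1 kcal/mol; this step is among those counted and lies inside that span. On a further step of the class, add 4.6 kcal/mol to its reaction energy at B3LYP/def2-SVP to estimate the one at B3LYP-D3(BJ)/def2-SVP, allowing 0.7 kcal/mol, as far as that span reaches from the median; such a margin covers the move from one level to the other and says nothing of the error left at the second. On this step: 44.0 kcal/mol plus 4.6 kcal/mol gives 48.6 kcal/mol; at B3LYP-D3(BJ)/def2-SVP the calculation gives 48.7 kcal/mol; 0.1 kcal/mol apart, inside the margin.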